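The question is which bonds change in the step `CC[N+:2](=[CH2:9])[C-:8](C#N)[C:6](C1CCCC1)=[O:3]>>CC[N:2]1[CH2:9][O:3][C:6](C2CCCC2)=[C:8]1C#N` and what its barrier comes to. As drawn, from left to right, this step is a ring closure of an acyl azomethine ylide to a 4-oxazoline. An ethyl group sits on N2, which carries the formal positive charge and is joined by a double bond to the methylene carbon C9 and by a single bond to C8. A cyano group sits on C8, which carries the formal negative charge. The other neighbour of C8 is C6, a ketone carbonyl carbon that bears a cyclopentyl ring, and O3 is the carbonyl oxygen on C6. In the reactant, C9 and O3 are linked only through N2, C8 and C6. C9-O3 forms. N2-C9 drops to a single bond, C6-O3 drops to a single bond, and C8-C6 rises to a double bond. The new ring has five members, with no formal charges: N2 is now a neutral amine nitrogen, C9 a methylene between nitrogen and oxygen, O3 an ether oxygen, and the new double bond carries the cyclopentyl ring on C6 and the cyano group on C8. Barriers from the reactant at its lowest located minimum, in electronic energy, in the gas phase, on geometries optimised at B3LYP-D3(BJ)/def2-SVP. -0.2 kcal/mol: by so much this step's barrier moves from B3LYP-D3(BJ)/def2-SVP, 10.0 kcal/mol, to B3LYP-D3(BJ)/def2-TZVP, 9.8 kcal/mol. The moves of 55 steps computed alike in its class have the median -0.4 kcal/mol; the middle eight tenths reach from -1.2 kcal/mol to +0.2 kcal/mol: this step lies inside that span. A small median move, -0.4 kcal/mol: the allowance is what to mind; on a next step computed alike the B3LYP-D3(BJ)/def2-SVP barrier and the class's median together estimate the barrier that B3LYP-D3(BJ)/def2-TZVP would give, allowance 0.8 kcal/mol: in eight of ten cases or more a counted step stayed within the allowance. If nothing is added, this step's barrier at B3LYP-D3(BJ)/def2-SVP is 0.2 kcal/mol off the one at B3LYP-D3(BJ)/def2-TZVP; the sum comes to 9.6 kcal/mol with the median, 0.2 kcal/mol away: within the allowance. The 55 steps counted include this step.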